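The structures in `c1c(cc(F)c(c1)NS(C)(=O)=O)CNC(/[CH:3]=[CH:2]/c1cc(cc2CCOc21)C(C)(C)C)=O.[CH:4]1C[CH:7]=[CH:5][CH:8]=1>>N(Cc1cc(c(cc1)NS(=O)(=O)C)F)C(=O)[C@@H:3]1[C@@H:7]2[CH:5]=[CH:8][C@H:4]([C@H:2]1c1c3c(CCO3)cc(c1)C(C)(C)C)C2` put different groups on the two alkene carbons of the substrate. C2 carries a benzene ring, and the ring carbon bonded to C2 stands next to the ring carbon that holds an oxygen. That benzene ring is fused to a five-membered ring containing the oxygen, and it also bears a tert-butyl group. C3 carries the carbonyl carbon of an amide, whose nitrogen holds a benzyl group with a fluorine and a methanesulfonylamino group on its ring. In the cyclopentadiene, C4, C8, C5 and C7 make up the diene unit, and one methylene carbon closes the ring between C4 and C7.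

In the drawn product, C2-C4 and C3-C7 are new bonds. C2-C3, C4-C8 and C5-C7 drop to single bonds, and C8-C5 becomes a double bond. In kind, the step is a Diels-Alder reaction.

With an aryl group on C2 and an amide carbonyl on C3, do C2-C4 and C3-C7 reach the same length at the saddle point? Which partner gives up charge? What is the barrier? The coordinates and energies were taken from a neural network potential named OrbMol v2. The potential approximates ωB97M-V/def2-TZVPD. Energies and geometries both include a correction from a small network trained on like steps at the potential's target DFT level.

C2-C4 in the transition state, 2.14 Å, is shorter than C3-C7, 2.24 Å. The new bonds then stand at C2-C4 measuring 1.57 Å at the product end of the path and C3-C7 measuring 1.57 Å at the product end of the path.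

How far have the bonds changed at the saddle point? Here, GFN2-xTB yielded charges and Wiberg bond orders. The new bonds show C2-C4 with a bond order of 0.35 in the transition state and C3-C7 with a bond order of 0.30. The alkene bond has C2-C3 with a bond order of 1.42. Within the diene unit the computation shows C4-C8 with a bond order of 1.45, C5-C7 with a bond order of 1.47 and C8-C5 with a bond order of 1.40.

As for which partner gives electrons, the cyclopentadiene has given up electron density at the saddle point, and the substrate has taken up electron density at the transition state.

For the energies, barriers count from the complex of both partners, as gas-phase electronic energy. The calculation finds an activation barrier of 21.1 kcal/mol. The step as a whole carries a reaction energy of -17.9 kcal/mol from the first minimum to the last. The start is one located arrangement of the partners, in one conformer, which need not be the lowest. The carbonyl group on the alkene lies under the diene (endo), and the other approach is not told here.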